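The bonds at stake can be read from the reaction as drawn, `C1CC([C:8]2([C:9](=[O:6])[N-:3][Br:1])CC2)C1>>C1CC([C:8]2([N:3]=[C:9]=[O:6])CC2)C1.[Br-:1]`: C8-N3 forms, while C8-C9 and N3-Br1 break. The step drawn here, read from left to right, is a Hofmann rearrangement of an N-haloamide anion to an isocyanate and a halide ion. In the reactant, C8 belongs to the three-membered ring and also bears a four-membered ring; C9 is the carbonyl carbon; N3 carries the formal negative charge and the bromine. In the product, C8 is bonded to N3, C9-N3 rises to a double bond, and the bromine has left as bromide. How high is the saddle point between these two ends? Is that height one number or several, and from which point is it counted?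

For what comes next, unless something else is named, barriers are counted from the reactant at its lowest located minimum and given in electronic energy, in a conductor-like polarizable continuum model of water, at ωB97M-V/def2-TZVP//B3LYP-D3(BJ)/ma-def2-SVP (with p functions on hydrogen); the geometries were optimised in that medium too. On that convention the calculation finds an 18.6 kcal/mol barrier at ωB97M-V/def2-TZVP//B3LYP-D3(BJ)/ma-def2-SVP (with p functions on hydrogen) in a conductor-like polarizable continuum model of water, in electronic energy, above the reactant at its lowest located minimum. The first stop along the kinds of energy is the zero-point correction, which leads to a 17.0 kcal/mol barrier at ωB97M-V/def2-TZVP//B3LYP-D3(BJ)/ma-def2-SVP (with p functions on hydrogen) in a conductor-like polarizable continuum model of water, in electronic energy with zero-point energy, above the reactant at its lowest located minimum. The enthalpy of activation is the difference in heat content between the transition state and the reactant, with zero-point energy, thermal energy and the pressure-volume term included. For this saddle point, the computed value is a 17.3 kcal/mol barrier at ωB97M-V/def2-TZVP//B3LYP-D3(BJ)/ma-def2-SVP (with p functions on hydrogen) in a conductor-like polarizable continuum model of water, in enthalpy, above the reactant at its lowest located minimum. Free energy comes next, with a 16.2 kcal/mol barrier at ωB97M-V/def2-TZVP//B3LYP-D3(BJ)/ma-def2-SVP (with p functions on hydrogen) in a conductor-like polarizable continuum model of water, in free energy (harmonic, 1 atm), above the reactant at its lowest located minimum. The treatment of low modes then gives a 16.4 kcal/mol barrier at ωB97M-V/def2-TZVP//B3LYP-D3(BJ)/ma-def2-SVP (with p functions on hydrogen) in a conductor-like polarizable continuum model of water, in free energy (low modes after Grimme, 1 atm), above the reactant at its lowest located minimum. The standard state is the last turn on this road, and for the harmonic treatment it brings a 16.2 kcal/mol barrier at ωB97M-V/def2-TZVP//B3LYP-D3(BJ)/ma-def2-SVP (with p functions on hydrogen) in a conductor-like polarizable continuum model of water, in free energy (harmonic, 1 M), above the reactant at its lowest located minimum. For the low-mode treatment it brings a 16.4 kcal/mol barrier at ωB97M-V/def2-TZVP//B3LYP-D3(BJ)/ma-def2-SVP (with p functions on hydrogen) in a conductor-like polarizable continuum model of water, in free energy (low modes after Grimme, 1 M), above the reactant at its lowest located minimum. The same comparison can also be put as a shift. At B3LYP-D3(BJ)/ma-def2-SVP (with p functions on hydrogen) in a conductor-like polarizable continuum model of water, free energy (harmonic, 1 atm) in place of electronic energy lowers the barrier, counted from the reactant at its lowest located minimum, by 2.4 kcal/mol. Beside it, at B3LYP-D3(BJ)/ma-def2-SVP (with p functions on hydrogen) in a conductor-like polarizable continuum model of water, free energy (low modes after Grimme, 1 atm) in place of electronic energy lowers the barrier, counted from the reactant at its lowest located minimum, by 2.2 kcal/mol.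

Up to here, every barrier has been counted from one zero. The path itself opens at a minimum of its own, and the count can start there as well. From that starting point, the calculation has a 17.3 kcal/mol barrier at ωB97M-V/def2-TZVP//B3LYP-D3(BJ)/ma-def2-SVP (with p functions on hydrogen) in a conductor-like polarizable continuum model of water, in electronic energy, above the minimum at the reactant end of the path.

What remains is where the step leads. The step has a -41.8 kcal/mol reaction energy at ωB97M-V/def2-TZVP//B3LYP-D3(BJ)/ma-def2-SVP (with p functions on hydrogen) in a conductor-like polarizable continuum model of water, in electronic energy, between the minima at the two ends of the path. The path gives a -44.6 kcal/mol reaction energy at B3LYP-D3(BJ)/ma-def2-SVP (with p functions on hydrogen) in a conductor-like polarizable continuum model of water, in electronic energy, between the minima at the two ends of the path.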